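`[CH2:6]=[N+:9]=[N-:1].FC(F)(F)[C:3]#[N:2]>>FC(F)(F)[C:3]1=[N:2][N:1]=[N:9][CH2:6]1`

`C[CH:6]=[N+:9]=[N-:1].FC(F)(F)[C:3]#[N:2]>>C[C@H:6]1[N:9]=[N:1][N:2]=[C:3]1C(F)(F)F`

The two reactions drawn here belong to one class: read from left to right, each is a 1,3-dipolar cycloaddition of a diazo compound to a cyano group.

One hydrogen on C6 is swapped for a methyl group, and that is the single change between the hydrogen member and the methyl member. In the hydrogen member the diazo compound is diazomethane: a methylene carbon, C6, joined to N9, which is joined to the end nitrogen N1. N9 carries the positive formal charge and N1 the negative one. In the methyl member the diazo compound is diazoethane, with the same chain of atoms and C6 carrying one hydrogen and the methyl group. The partner in both is trifluoroacetonitrile, with a trifluoromethyl group on the cyano carbon C3, which is triple-bonded to N2. Two bonds form, C6-C3 and N1-N2, and no bond breaks as drawn. C6-N9 drops to a single bond, and C3-N2 drops to a double bond. The methyl group sits directly on C6, an atom that gains a bond. Each product is a neutral five-membered ring running C3, N2, N1, N9, C6, with three nitrogens in a row and the trifluoromethyl group on C3. In the hydrogen member C6 ends up as a ring methylene; in the methyl member it is a ring carbon bearing hydrogen and methyl, drawn as one stereocentre.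

Two barriers that lie 1.0 kcal/mol or less apart count as too close to call; a barrier means, for both members, the height above the separated molecules; the geometries come from the gas phase for both media; the barriers are given in electronic energy, all of them at B3LYP-D3(BJ)/def2-SVP.

The hydrogen member's barrier stands at 7.3 kcal/mol and the methyl member's at 4.7 kcal/mol in the gas phase, a gap of 2.6 kcal/mol with the methyl member as the lower.

The barriers in a conductor-like polarizable continuum model of toluene are 5.7 kcal/mol for the hydrogen member and 3.4 kcal/mol for the methyl member; the gap is 2.3 kcal/mol, and the lower barrier is the methyl member's.

From the gas phase to the conductor-like model of toluene the hydrogen member's barrier moves by -1.6 kcal/mol and the methyl member's by -1.3 kcal/mol; the gap, the methyl member's barrier less the hydrogen member's, goes from -2.6 kcal/mol to -2.3 kcal/mol: a move of 0.3 kcal/mol.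

Taking the counted pairs of the class together, 32 pairs of 31 reactions, a barrier's move has a median size of 0.5 kcal/mol, a gap's move one of 0.5 kcal/mol, and eight of ten gaps move by no more than 1.3 kcal/mol; of the 23 pairs whose gap is called in the gas phase, the order in the conductor-like model of toluene is the same in 21, the reverse in none and too close to call in 2; the count takes in this pair too.

As for a further pair of this class, what the gap is in the gas phase serves as the estimate in the conductor-like model of toluene, and eight of ten stay within 1.3 kcal/mol of that; a barrier by itself moves by 0.5 kcal/mol in the median, no further than a gap (0.5 kcal/mol); how true the continuum model is lies outside these numbers.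

This pair's own move of the gap, 0.3 kcal/mol, lies within the 1.3 kcal/mol that covers eight cases of ten; the methyl member has the lower barrier in the gas phase and in the conductor-like model of toluene alike: the order holds.

How often such an estimate holds was counted on some computed cases of the class; for further cases it may hold less often.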